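The ring of atoms in which the bonds change can be traced in this step: `CC[C:5]([CH:4]=[CH2:1])=[CH2:8].COC(=O)C[CH:2]=[O:6]>>CC[C:5]1=[CH:4][CH2:1][C@@H:2](CC(=O)OC)[O:6][CH2:8]1`. At the saddle point the reacting atoms C1, C4, C5, C8, O6 and C2 form a ring of six atoms, and the shape of this transition state is endo. As drawn, from left to right, this step is a hetero-Diels-Alder reaction of a diene with a heterodienophile.

Which bonds change on the way from the two molecules to the product? C1-C2 forms and C8-O6 forms. C2-O6 drops to a single bond. C1-C4 and C5-C8 each drop to a single bond, and C4-C5 rises to a double bond. The ring of the drawn product holds C1, C2, O6, C8, C5 and C4, with the ethyl group on C5 and the side chain with the ester group on C2.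

Where were the structures found? The saddle point and the minima on both sides were optimised at B3LYP-D3(BJ)/def2-SVP, in the gas phase, and every other level here is a single point on those structures. Two questions stay open. How high is the barrier at the geometry's own level, and how far does its number differ from level to level?

Take the geometry's own level. Unless something else is named, an energy here is an electronic energy at B3LYP-D3(BJ)/def2-SVP in the gas phase and a barrier is counted from the separated molecules. The calculation gives a barrier of 17.2 kcal/mol in electronic energy above the separated molecules at B3LYP-D3(BJ)/def2-SVP in the gas phase. The step as a whole comes out with a reaction energy that comes to -29.6 kcal/mol in electronic energy between the separate, relaxed molecules of the two sides at B3LYP-D3(BJ)/def2-SVP in the gas phase.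

What does a change of basis set give? The first single point brings a barrier of 16.2 kcal/mol in electronic energy above the separated molecules at B3LYP-D3(BJ)/6-31G(d)//B3LYP-D3(BJ)/def2-SVP in the gas phase. Beside it stands a reaction energy that comes to -29.5 kcal/mol in electronic energy between the separate, relaxed molecules of the two sides at B3LYP-D3(BJ)/6-31G(d)//B3LYP-D3(BJ)/def2-SVP in the gas phase. Going from B3LYP-D3(BJ)/def2-SVP to B3LYP-D3(BJ)/6-31G(d)//B3LYP-D3(BJ)/def2-SVP, in electronic energy in the gas phase, moves the barrier, counted from the separated molecules, by 1.0 kcal/mol: the two values count as about the same.

And the next basis set? The second single point brings a barrier of 21.7 kcal/mol in electronic energy above the separated molecules at B3LYP-D3(BJ)/def2-TZVP//B3LYP-D3(BJ)/def2-SVP in the gas phase. Beside it stands a reaction energy that comes to -21.8 kcal/mol in electronic energy between the separate, relaxed molecules of the two sides at B3LYP-D3(BJ)/def2-TZVP//B3LYP-D3(BJ)/def2-SVP in the gas phase. Going from B3LYP-D3(BJ)/def2-SVP to B3LYP-D3(BJ)/def2-TZVP//B3LYP-D3(BJ)/def2-SVP, in electronic energy in the gas phase, raises the barrier, counted from the separated molecules, by 4.5 kcal/mol.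

Two levels remain, each with another functional and its own basis set. What do they give for this saddle point? One of them brings a barrier of 24.2 kcal/mol in electronic energy above the separated molecules at M06-2X/def2-TZVP//B3LYP-D3(BJ)/def2-SVP in the gas phase. The step then has a reaction energy that comes to -29.1 kcal/mol in electronic energy between the separate, relaxed molecules of the two sides at M06-2X/def2-TZVP//B3LYP-D3(BJ)/def2-SVP in the gas phase. Going from B3LYP-D3(BJ)/def2-SVP to M06-2X/def2-TZVP//B3LYP-D3(BJ)/def2-SVP, in electronic energy in the gas phase, raises the barrier, counted from the separated molecules, by 7.0 kcal/mol.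

The last single point brings a barrier of 23.2 kcal/mol in electronic energy above the separated molecules at ωB97X-D/6-311+G(d,p)//B3LYP-D3(BJ)/def2-SVP in the gas phase. The step then has a reaction energy that comes to -28.6 kcal/mol in electronic energy between the separate, relaxed molecules of the two sides at ωB97X-D/6-311+G(d,p)//B3LYP-D3(BJ)/def2-SVP in the gas phase. Going from B3LYP-D3(BJ)/def2-SVP to ωB97X-D/6-311+G(d,p)//B3LYP-D3(BJ)/def2-SVP, in electronic energy in the gas phase, raises the barrier, counted from the separated molecules, by 6.0 kcal/mol.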